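Let us start with what is on the board. The reactant is `N[c:5]1[n:2][nH][c:9](N)[c:6]1N`, a five-membered ring with two adjacent nitrogen atoms and three carbon atoms. Every ring carbon carries an amino group: one on C5, one on C6, one on C9. N2 is the ring nitrogen with no hydrogen on it, and it is bonded to C5. Its neighbour in the ring is the nitrogen that bears the hydrogen, and that nitrogen is bonded to C9. C6 sits between C5 and C9.

Now the product, `N[C:5]1=[C:6](N)[C@:9]2(N)N[N:2]12`. Here N2 is joined to C9 as well, so a three-membered ring appears, made of N2, C9 and the nitrogen that bears the hydrogen. The bond C9-N2 forms, and it is the only bond drawn new. C9 ends with four single bonds: to its amino group, to C6 and to both ring nitrogens. The bond C9-C6 drops to a single bond, and C5-C6 rises to a double bond. C5-N2 drops to a single bond. What remains of the old ring is now a four-membered ring of N2, C5, C6 and C9, fused to the small one along the new bond.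

So we have questions for the path. How long is the contact between N2 and C9 at successive points, and what does the energy do there? Where on the path does the transition state lie? Do the bond changes come in one stage or in several? How high is the climb?

We write two conventions on the board. In what we say of the bonds, bond orders are Wiberg bond orders in the IAO basis. For the energies, the level is B3LYP-D3(BJ)/def2-SVP in the gas phase and the energies are given in electronic energy, unless something else is named; a barrier is counted from the minimum at the reactant end of the path.

We walk from the reactant end and keep our eyes on the distance across the ring from N2 to C9. The calculation gives us a point near the start of the stretch: 9% into the stretch of the path in which the bonds change, the electronic energy at B3LYP-D3(BJ)/def2-SVP in the gas phase stands at 79.7 kcal/mol above the minimum at the reactant end of the path; C9-N2 is 1.97 Å long (bond order 0.22).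

Next we look at the same contact at the middle of the stretch, where 50% into that stretch the energy stands at 83.4 kcal/mol; C9-N2 is 1.77 Å long (bond order 0.54).

As for the location of the saddle point, the transition state comes at 41% of the stretch of the path in which the bonds change. On its character, judged by how far the bond changes have come, the transition state is central. As for the sequence of events, along the path the bonds change in one stage.

That leaves the height of the climb. For this ring closure the calculation gives a barrier of 83.7 kcal/mol in electronic energy above the minimum at the reactant end of the path at B3LYP-D3(BJ)/def2-SVP in the gas phase. Right beside it, on the same geometries, the calculation gives a barrier of 79.7 kcal/mol in electronic energy above the minimum at the reactant end of the path at ωB97M-V/def2-TZVP//B3LYP-D3(BJ)/def2-SVP in the gas phase.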